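The bonds to be made and broken can be read from the drawn reaction, `O=C1CC[N+:3](=[CH2:7])[N-:6]1.CC(=O)O[CH:8]=[CH2:2]>>CC(=O)O[C@@H:8]1[N:6]2C(=O)CC[N:3]2[CH2:7][CH2:2]1`. C7-C2 forms and N6-C8 forms, while C7-N3 and C2-C8 each drop to a single bond. The step drawn here, read from left to right, is a 1,3-dipolar cycloaddition of an azomethine imine to an alkene. The five-membered ring of `[CH2:7]=[N+:3]1CCC(=O)[N-:6]1` holds N3 and N6 side by side: N3 carries the formal positive charge and the exocyclic methylene C7, and N6 carries the formal negative charge and a bond to the carbonyl carbon. In `[CH2:2]=[CH:8]OC(C)=O` the acetoxy group stands on C8, and C2 is the terminal methylene. The two new bonds link N3, C7, C2, C8 and N6 in a new five-membered ring, and `CC(=O)O[C@H:8]1[CH2:2][CH2:7][N:3]2CCC(=O)[N:6]12` has two five-membered rings that share the bond between the two nitrogens, with the acetoxy group on C8.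

The saddle point of the step, exo in shape, and the minima on both sides were optimised at B3LYP-D3(BJ)/def2-SVP in the gas phase; every other level here is a single point on those geometries. Two questions are open. How high is the barrier, and what is the reaction energy? How far do these numbers differ from one level to the next? Unless the sentence names something else, read every energy as electronic energy at B3LYP-D3(BJ)/def2-SVP in the gas phase and every barrier as measured from the separated molecules. The calculation assigns the step a barrier that comes to 3.9 kcal/mol in electronic energy above the separated molecules at B3LYP-D3(BJ)/def2-SVP in the gas phase. For the step as a whole it finds a reaction energy that comes to -45.4 kcal/mol in electronic energy between the separate, relaxed molecules of the two sides at B3LYP-D3(BJ)/def2-SVP in the gas phase.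

What do other levels make of the same structures? The single points use one functional with two basis sets, taken in turn. The first basis set brings a barrier that comes to 5.5 kcal/mol in electronic energy above the separated molecules at M06-2X/6-31G(d)//B3LYP-D3(BJ)/def2-SVP in the gas phase. The same single points yield a reaction energy that comes to -51.3 kcal/mol in electronic energy between the separate, relaxed molecules of the two sides at M06-2X/6-31G(d)//B3LYP-D3(BJ)/def2-SVP in the gas phase. In electronic energy in the gas phase, the change from B3LYP-D3(BJ)/def2-SVP to M06-2X/6-31G(d)//B3LYP-D3(BJ)/def2-SVP raises the barrier, counted from the separated molecules, by 1.6 kcal/mol. The second basis set brings a barrier that comes to 7.2 kcal/mol in electronic energy above the separated molecules at M06-2X/6-311+G(d,p)//B3LYP-D3(BJ)/def2-SVP in the gas phase. Its single points yield a reaction energy that comes to -47.0 kcal/mol in electronic energy between the separate, relaxed molecules of the two sides at M06-2X/6-311+G(d,p)//B3LYP-D3(BJ)/def2-SVP in the gas phase. In electronic energy in the gas phase, the change from B3LYP-D3(BJ)/def2-SVP to M06-2X/6-311+G(d,p)//B3LYP-D3(BJ)/def2-SVP raises the barrier, counted from the separated molecules, by 3.3 kcal/mol.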